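`C[C:2]1=[CH:5][CH2:1][S:8](=O)(=O)[CH2:9][CH:10]=[C:4]1c1cccc(F)c1`

The ring as drawn has seven atoms, one of them a sulfur that carries two oxygen atoms. S8 stands between the methylene carbons C1 and C9. Next to C1 stands C5, double-bonded to C2, which carries a methyl group. Next to C9 stands C10, double-bonded to C4, which carries a fluorinated phenyl group. C2 and C4 are joined by a single bond. With its labels, the step is `C[C:2]1=[CH:5][CH2:1][S:8](=O)(=O)[CH2:9][CH:10]=[C:4]1c1cccc(F)c1>>C/[C:2]([CH:5]=[CH2:1])=[C:4](\c1cccc(F)c1)[CH:10]=[CH2:9].O=[S:8]=O`.

The step drawn here, read from left to right, is a cheletropic loss of sulfur dioxide from a 2,7-dihydrothiepine 1,1-dioxide to a hexa-1,3,5-triene whose middle double bond is cis along the chain. In the triene that forms, the chain runs cis through the middle double bond, so the two other groups on that bond, one of them a methyl group, stand cis to each other; whether the bond is labelled E or Z depends only on the priority ranks of its groups.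

As drawn, C1-S8 and C9-S8 break, and sulfur dioxide leaves. C1-C5, C2-C4 and C10-C9 each rise to a double bond, while C5-C2 and C4-C10 each drop to a single bond.

From these structures the forecaster reasoned that new conjugation across C5, C2, C4 and C10 should outweigh the loss of two carbon-sulfur bonds, so the step should be exothermic. The forecaster argued that an exothermic step should place its transition state before the midpoint, and that the stretching of both carbon-sulfur bonds should keep it from being very early. It concluded that the transition state would be central. The forecaster reasoned that the aryl group on C4 could delocalize partial radical or anionic character at C10, whereas the methyl group on C2 should give only weak support at C5, but it mistook the sites: such character would lie on the ends of each allyl unit (C9 and C4, or C1 and C2), not on the middle carbon. It expected C9-S8 to change before C1-S8. The forecaster pictured one event breaking both carbon-sulfur bonds, so the path should run in a single stage through one saddle. The forecaster judged this kind of step facile, and it reasoned from that to a figure for the barrier.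

Energies are given in electronic energy at B3LYP-D3(BJ)/def2-SVP in the gas phase, unless something else is named, and a barrier is counted from the minimum at the reactant end of the path. By bond order is meant the Wiberg bond order in the IAO basis.

For the bonds at S8, 1% into the stretch of the path in which the bonds change, the electronic energy at B3LYP-D3(BJ)/def2-SVP in the gas phase stands at 6.2 kcal/mol above the minimum at the reactant end of the path; C1-S8 is 1.86 Å long (bond order 0.70), C9-S8 is 1.92 Å long (0.67).

Where does the transition state lie? The transition state lies at 50% of the stretch of the path in which the bonds change. Concerning position, the blind forecast that the transition state would be central does not hold: the two breaking bonds have made 69% of their change in bond order at the transition state, on average: by that measure (under 40% early, over 60% late) it is late; where it lies on the way, in per cent of the stretch, is another measure.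

For the climb to this point the calculation gives a barrier in electronic energy above the minimum at the reactant end of the path at ωB97M-V/def2-TZVP//B3LYP-D3(BJ)/def2-SVP in the gas phase that comes to 40.1 kcal/mol. Beside it stands a barrier in electronic energy above the minimum at the reactant end of the path at B3LYP-D3(BJ)/def2-SVP in the gas phase that comes to 23.1 kcal/mol. The blind forecast of 22.0 kcal/mol for the barrier in electronic energy above the minimum at the reactant end of the path at B3LYP-D3(BJ)/def2-SVP in the gas phase came out 1.1 kcal/mol too low, which counts as a hit.

How many stages does the path pass through? The blind forecast that the path would run in one stage holds: the path has a single stage.

Do C1-S8 and C9-S8 change together or one after the other? The forecast that C9-S8 would change before C1-S8 along the path has the numbers leaning for it: the lengths and bond orders near both ends of the stretch put C9-S8 slightly ahead, though not by enough on every measure for a firm call.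

Once more at the bonds to S8, 98% into the stretch of the path in which the bonds change, the electronic energy at B3LYP-D3(BJ)/def2-SVP in the gas phase stands at 19.7 kcal/mol above the minimum at the reactant end of the path; C1-S8 is 2.74 Å long (bond order 0.08), C9-S8 is 2.92 Å long (0.04).

At 98% of that stretch the path is not yet at its end: the energy there lies 3.1 kcal/mol above the minimum at the product end of the path. The step comes to a 16.6 kcal/mol reaction energy in electronic energy between the minima at the two ends of the path at B3LYP-D3(BJ)/def2-SVP in the gas phase. The blind forecast that the step would be exothermic does not hold at this level. This step's reaction energy is better taken from ωB97M-V/def2-TZVP, which on the same geometries gives +25.8 kcal/mol.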